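`CCC(=O)[C:7](=[CH2:4])[CH2:6][O:2][S@@:8](C)=O`

C4-S8 has to be made and C6-O2 has to be broken: what does that do to the molecules in `CCC(=O)[C:7](=[CH2:4])[CH2:6][O:2][S@@:8](C)=O>>CCC(=O)[C:7]([CH2:4][S@:8](C)(=O)=[O:2])=[CH2:6]`?

As drawn, from left to right, this step is a [2,3] rearrangement of an allyl sulfinate to an allyl sulfone.

On the left stands `[CH2:4]=[C:7]([CH2:6][O:2][S@@:8](C)=O)C(=O)CC`, an ester of a sulfinic acid. Its oxygen O2 is bonded to S8 and to the methylene carbon C6. S8 also carries a methyl group and a doubly bonded oxygen, and it is drawn as a stereocentre. C6 is attached to C7, a carbon of the alkene whose other end is the methylene carbon C4. C7 carries no hydrogen; its third partner is the carbonyl carbon of an ethyl ketone. On the right stands `[CH2:6]=[C:7]([CH2:4][S:8](C)(=O)=[O:2])C(=O)CC`, a sulfone. C4-S8 is the new bond, and it joins the methylene carbon C4 to the sulfur. C6-O2 is lost, which leaves C6 as a methylene end. C4-C7 drops to a single bond, and C7-C6 rises to a double bond. O2-S8 rises to a double bond, and S8 ends up with two doubly bonded oxygens, its methyl group and C4. At the transition state C4, C7, C6, O2 and S8 form a ring of five atoms.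

The energies are electronic, in the gas phase; only the level of the energy changes: the geometries are those of B3LYP-D3(BJ)/def2-SVP; by reaction energy is meant the difference between the reactant and the product, each at its lowest located minimum.

The reaction energy of this step is 1.5 kcal/mol at B3LYP-D3(BJ)/def2-SVP, -13.6 kcal/mol at ωB97M-V/def2-TZVP: a shift of -15.1 kcal/mol; so the reaction energy changes sign with the level.

Within the class, over 97 counted steps, the shift has its median at -14.6 kcal/mol; -15.5 kcal/mol to -13.5 kcal/mol holds eight of ten; this step is among those counted and lies inside that span.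

As to a further step of the class, the class's rule gives its reaction energy at ωB97M-V/def2-TZVP as the one at B3LYP-D3(BJ)/def2-SVP less 14.6 kcal/mol, give or take 1.1 kcal/mol (how far the span above reaches from its median); that margin is on the change of level alone.

This step by the rule: 1.5 kcal/mol less 14.6 kcal/mol comes to -13.1 kcal/mol; the calculation at ωB97M-V/def2-TZVP has -13.6 kcal/mol, 0.5 kcal/mol away, inside the margin.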